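Question: in the step `CO[C:5]1=[C:7](OC(C)=O)[CH2:9][C:2](=O)[O:6][CH2:3]1>>CO[C:5]([C:7](OC(C)=O)=[CH2:9])=[CH2:3].O=[C:2]=[O:6]`, how do the bonds change along the path, where does the transition state lie, and how high is the barrier?

The answer starts at the reactant end of the path, with the ring `CO[C:5]1=[C:7](OC(C)=O)[CH2:9][C:2](=O)[O:6][CH2:3]1` as drawn and every bond in its place. It is a six-membered ring of five carbons and one oxygen. Going round it, C5 carries the methoxy group and is double-bonded to C7; C7 carries the acetoxy group and is joined to the methylene carbon C9; C9 is joined to the carbonyl carbon C2; C2 is joined to the ring oxygen O6; O6 is joined to the methylene carbon C3; and C3 closes the ring at C5.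

The step drawn here, read from left to right, is a retro-hetero-Diels-Alder loss of carbon dioxide from a 3,6-dihydro-2-pyranone to a diene.

Reading the two sides of the arrow against each other gives the list of changes. C9-C2 breaks and C3-O6 breaks. C9-C7 rises to a double bond, C5-C3 rises to a double bond, and O6-C2 rises to a double bond. C7-C5 drops to a single bond. That touches all six bonds of the ring: two break and four change their order. The atoms C2 and O6 leave with the carbonyl oxygen as `O=C=O`. The four remaining ring carbons stay joined as the chain `[CH2:3]=[C:5](OC)[C:7](=[CH2:9])OC(C)=O`, with C9 and C3 as its methylene ends, the acetoxy group on C7 and the methoxy group on C5.

Three things stay open. Where on the path does the transition state lie? How high is the barrier, and what is the reaction energy? Do the two breaking bonds change together or one after the other?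

Energies and bond orders come in now. The level is B3LYP-D3(BJ)/def2-SVP in the gas phase and the energies are given in electronic energy, unless something else is named; a barrier is counted from the minimum at the reactant end of the path. Bond orders are Wiberg bond orders in the IAO basis.

The atoms to watch are the ends of the leaving unit: C2 on C9, and O6 on C3. At 4% of the stretch of the path in which the bonds change the electronic energy at B3LYP-D3(BJ)/def2-SVP in the gas phase is 15.7 kcal/mol above the minimum at the reactant end of the path, with C9-C2 at 1.53 Å (bond order 0.93), C3-O6 at 1.62 Å (0.84).

Next comes the top of the climb. The transition state comes at 49% of the stretch of the path in which the bonds change. Judged by how far the bond changes have come, the transition state is central. The path has a barrier in electronic energy above the minimum at the reactant end of the path at B3LYP-D3(BJ)/def2-SVP in the gas phase that comes to 38.7 kcal/mol. Beside it stands a barrier in electronic energy above the minimum at the reactant end of the path at ωB97M-V/def2-TZVP//B3LYP-D3(BJ)/def2-SVP in the gas phase that comes to 44.8 kcal/mol.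

Back to the two breaking bonds, C9-C2 and C3-O6, whose lengths and bond orders are read once more. At 50% of the stretch of the path in which the bonds change the electronic energy at B3LYP-D3(BJ)/def2-SVP in the gas phase is 38.7 kcal/mol above the minimum at the reactant end of the path, with C9-C2 at 1.74 Å (bond order 0.65), C3-O6 at 2.17 Å (0.29).

The point at 50% of that stretch is not the path's end: its energy stands 46.3 kcal/mol above the minimum at the product end of the path. For the whole step the calculation finds a reaction energy in electronic energy between the minima at the two ends of the path at B3LYP-D3(BJ)/def2-SVP in the gas phase that comes to -7.6 kcal/mol.

Do the two breaking bonds run together or one after the other? Along the path C9-C2 lags behind C3-O6. In terms of progress, C3-O6 reaches half of its change at 39% of the stretch of the path in which the bonds change, and C9-C2 reaches half of its change at 61% of that stretch.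

How many stages does the path have? The path has a single stage.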